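Let us put the step on the board, `[CH3:3][OH:4].C[C:2](COC(F)(F)F)=[O:1]>>[CH2:3]=[O:4].C[C@H:2](COC(F)(F)F)[OH:1]`, and start with the groups on the reacting atoms. C2 is the carbonyl carbon of the ketone, with O1 as its carbonyl oxygen. C2 carries a methyl group and a methylene that leads through an oxygen to a trifluoromethyl group. The partner is methanol: C3 bears H3, two further hydrogens and the oxygen O4, and O4 bears H4. Reading across the arrow, we see two bonds form, H3-C2 and H4-O1, and two break, H3-C3 and O4-H4. C3-O4 rises to a double bond, giving formaldehyde, and C2-O1 drops to a single bond, giving the secondary alcohol.

The step drawn here, read from left to right, is an uncatalysed transfer of two hydrogens from an alcohol to a carbonyl group.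

From these structures alone, what would one look for? The forecaster reasoned that methanol was a poor hydride donor and that this would keep the barrier high. The forecaster thought that H4 would move more easily than H3, so O4-H4 should change before H3-C3. The forecaster concluded that the path would run in two stages. The forecaster judged that the step would be roughly thermoneutral or mildly endothermic, and it expected a central transition state.

Now we turn to the calculation. What follows is electronic energy at B3LYP-D3(BJ)/def2-SVP in the gas phase wherever nothing else is named, with each barrier counted from the complex of the two partners. By bond order is meant the Wiberg bond order in the IAO basis, by charge the IAO charge.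

Let us look at H3 and H4 on the computed path: at 6% of the stretch of the path in which the bonds change the electronic energy at B3LYP-D3(BJ)/def2-SVP in the gas phase is 14.0 kcal/mol above the complex of the two partners, with H3-C2 at 1.89 Å (bond order 0.05), H4-O1 at 1.58 Å (0.12), H3-C3 at 1.11 Å (0.90), O4-H4 at 0.98 Å (0.75).

Where does the transition state lie?

The transition state comes at 44% of the stretch of the path in which the bonds change. The blind forecast that the transition state would be central holds: judged by how far the bond changes have come at the transition state, 51% on average (under 40% early, over 60% late), the transition state is central; the per cent of the stretch says where it lies on the way, which is another measure.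

How high is the climb?

The calculation gives a barrier of 38.5 kcal/mol in electronic energy above the complex of the two partners at ωB97M-V/def2-TZVP//B3LYP-D3(BJ)/def2-SVP in the gas phase. The geometry's own level gives a barrier of 33.5 kcal/mol in electronic energy above the complex of the two partners at B3LYP-D3(BJ)/def2-SVP in the gas phase. The blind forecast of 45.0 kcal/mol for the barrier in electronic energy above the complex of the two partners at B3LYP-D3(BJ)/def2-SVP in the gas phase lies 11.5 kcal/mol over the calculated value.

And how do the two bonds that form, H4-O1 and H3-C2, run along the path?

Along the path H4-O1 and H3-C2 change together. At the saddle point itself, H3-C2, H4-O1, H3-C3 and O4-H4 are about equally far along at the transition state. As to the sequence, the blind forecast that O4-H4 would change before H3-C3 along the path stays open: the calculation does not settle it. The forecast that the path would run in two stages does not hold: the path has a single stage.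

Now our finger goes to H3-C2 and H4-O1 on the computed path: at 76% of the stretch of the path in which the bonds change the electronic energy at B3LYP-D3(BJ)/def2-SVP in the gas phase is 21.1 kcal/mol above the complex of the two partners, with H3-C2 at 1.12 Å (bond order 0.82), H4-O1 at 0.98 Å (0.75), H3-C3 at 1.70 Å (0.11), O4-H4 at 1.61 Å (0.12).

The point at 76% of that stretch is not the path's end: its energy stands 13.3 kcal/mol above the minimum at the product end of the path. The calculation puts the whole step at a reaction energy of 7.8 kcal/mol in electronic energy between the minima at the two ends of the path at B3LYP-D3(BJ)/def2-SVP in the gas phase.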